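`C[C@H:8](Oc1ccccc1)/[CH:1]=[CH:9]\[CH:6]=[CH2:4]`

Two bonds to hydrogen carry this step: H8-C8 breaks and H8-C4 forms. The starting material is `C=C/C=C\[C@H](C)Oc1ccccc1`, and with labels it reads `C[C@H:8](Oc1ccccc1)/[CH:1]=[CH:9]\[CH:6]=[CH2:4]`. C8 is the carbon that bears the methyl group, the phenoxy oxygen and H8. From C8 the chain runs through C1, C9 and C6 out to C4, the methylene end of the chain. H8 leaves one end of this five-carbon chain and arrives at the other end.

The carbon skeleton has to adjust in the same step. C8-C1 rises to a double bond. C1-C9 drops to a single bond. C9-C6 rises to a double bond. C6-C4 drops to a single bond. What comes out is `[CH3:4]/[CH:6]=[CH:9]\[CH:1]=[C:8](\C)Oc1ccccc1`, where C4 has become a methyl group and the phenoxy oxygen now stands on a double-bond carbon.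

So much can be read from the drawings. How high is the saddle point that H8 has to cross on its way from C8 to C4? And does the answer depend on the method used to evaluate the energy at fixed geometries?

A word on conventions comes before any energy: barriers are counted from the reactant at its lowest located minimum; unless something else is named they are given in electronic energy, in the gas phase, at ωB97M-V/def2-TZVP//B3LYP-D3(BJ)/def2-SVP. For the hydrogen shift the calculation gives a barrier of 40.7 kcal/mol in electronic energy above the reactant at its lowest located minimum at ωB97M-V/def2-TZVP//B3LYP-D3(BJ)/def2-SVP in the gas phase.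

That is one way of quoting this saddle point. With the four methods set side by side, the barrier in electronic energy above the reactant at its lowest located minimum in the gas phase, always with the saddle point and the minima on both sides as optimised at B3LYP-D3(BJ)/def2-SVP, comes to 35.9 kcal/mol at B3LYP-D3(BJ)/def2-SVP, 36.0 kcal/mol at PBE0-D3(BJ)/def2-TZVP, 40.8 kcal/mol at ωB97X-D/def2-TZVP and 40.7 kcal/mol at ωB97M-V/def2-TZVP.

The shifts can also be stated against the method that supplied the geometries. Set against B3LYP-D3(BJ)/def2-SVP, PBE0-D3(BJ)/def2-TZVP//B3LYP-D3(BJ)/def2-SVP moves the barrier, counted from the reactant at its lowest located minimum, by 0.1 kcal/mol, which counts as about the same, both in electronic energy in the gas phase. Set against B3LYP-D3(BJ)/def2-SVP, ωB97X-D/def2-TZVP//B3LYP-D3(BJ)/def2-SVP raises the barrier, counted from the reactant at its lowest located minimum, by 4.9 kcal/mol, both in electronic energy in the gas phase.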